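Which bonds change in the step `CC/[N:1]=[C:4](\C)[N:9](C)[C:3](=O)C(C)C>>CC[N:1](/[C:4](C)=[N:9]/C)[C:3](=O)C(C)C`, and how high is its barrier?

N1 carries an ethyl group and is doubly bonded to C4. C4 carries a methyl group and has N9 as its third neighbour. N9 carries a methyl group and the acyl carbon C3, and C3 bears the carbonyl oxygen and an isopropyl group. The reactant is thus an amidine with an isobutyryl group on its single-bonded nitrogen, and N1 has only two neighbours. The right-hand structure holds the same groups with one change of place: C3 is bonded to N1, which has three neighbours there. N9 has two neighbours on that side, its methyl group and C4, and the double bond stands between C4 and N9. Both sides contain the same atoms, so the step is an isomerisation. N1 and N9 are both bonded to C4, so the acyl group passes between two neighbours of one carbon. One bond to C3 forms and one bond to C3 breaks, and the double bond of the amidine changes place across C4. Every carbon-carbon and carbon-hydrogen bond stays as drawn. What remains to ask is how high the saddle point between these two isomers stands.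

No structure was relaxed in a solvent: each number there rests on single points at the gas-phase geometries and is set against the gas phase; energies are electronic, at B3LYP-D3(BJ)/def2-SVP, the barrier counted from the minimum at the reactant end of the path; 0.5 kcal/mol or less counts as about the same. The path joins two minima, the isomer with C3 on N9 at one end and the isomer with C3 on N1 at the other. The calculation finds a barrier of 27.7 kcal/mol in the gas phase for the passage of C3 from N9 to N1. In the conductor-like model acetonitrile lowers the barrier by 3.1 kcal/mol and toluene lowers it by 1.6 kcal/mol. C3 keeps its oxygen and its isopropyl group in both isomers. In SMD acetonitrile lowers the barrier by 2.4 kcal/mol and toluene lowers it by 1.1 kcal/mol. The two continuum models part most for acetonitrile: SMD gives a barrier 0.7 kcal/mol higher than the conductor-like model. N9 keeps its methyl group and N1 its ethyl group at both ends of the path. The charges are IAO charges. The labelled atoms are, as drawn, N1, the nitrogen with the ethyl group, C4, the amidine carbon with its methyl group, N9, the nitrogen with the methyl group, and C3, the carbonyl carbon of the acyl group; at them C3-N1 forms, C3-N9 breaks, N9-C4 rises to a double bond and C4-N1 drops to a single bond. At the transition state the labelled atoms bear about as much charge, signs aside, as at the reactant end of the path. In every 100 steps computed alike whose labelled atoms bear about as much charge, signs aside, at the transition state, acetonitrile in the conductor-like model lowers the barrier in 51, raises it in 16 and leaves it about the same in 33: this step belongs to the 51 with the lower barrier; in SMD acetonitrile lowers this step's barrier.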